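Start with what sits on the reacting atoms, and keep the drawing in front of you: `C=CC[N+:4](=[CH2:9])[O-:8].CN(C)C(=O)[CH:2]=[CH2:7]>>C=CC[N:4]1[CH2:9][CH2:7][C@@H:2](C(=O)N(C)C)[O:8]1`. On the left, N4 carries an allyl group, the oxygen O8 and the methylene end C9. On the right, C2 bears the dimethylamide group, and C7 is a methylene end with no substituent. The step drawn here, read from left to right, is a 1,3-dipolar cycloaddition of a nitrone to an alkene.

What has to change? Two new bonds form, C9-C7 and O8-C2, and C9-N4 and C7-C2 each drop to a single bond. The ring that closes holds five atoms: N4, C9, C7, C2 and O8.

What would you expect from the structures alone? The forecaster reasoned that C9 would be open to approach and untempered by conjugation. It reasoned that the amide group would lower the acceptor orbital of the alkene. The forecaster concluded that the barrier would be low. For the overall energy, the forecaster reasoned that two pi bonds would be traded for two sigma bonds. It thought that the lost conjugation between amide and alkene would be the only notable cost. The forecaster expected a strongly exothermic reaction on the electronic surface.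

Now you need a convention: unless the sentence names something else, read every energy as electronic energy at ωB97M-V/def2-TZVP on geometries from B3LYP-D3(BJ)/def2-SVP in the gas phase and every barrier as measured from the separated molecules. So how high is the saddle point? The calculation places it at a barrier that comes to 4.9 kcal/mol above the separated molecules, in electronic energy at ωB97M-V/def2-TZVP//B3LYP-D3(BJ)/def2-SVP in the gas phase. On that climb, the blind forecast of 13.0 kcal/mol for the barrier in electronic energy above the separated molecules at ωB97M-V/def2-TZVP//B3LYP-D3(BJ)/def2-SVP in the gas phase turned out 8.1 kcal/mol too high.

But "the barrier" of this one saddle point has several values. Take zero-point energy next, and you have a barrier that comes to 6.7 kcal/mol above the separated molecules, in electronic energy with zero-point energy at ωB97M-V/def2-TZVP//B3LYP-D3(BJ)/def2-SVP in the gas phase. Enthalpy offers a barrier that comes to 6.0 kcal/mol above the separated molecules, in enthalpy at ωB97M-V/def2-TZVP//B3LYP-D3(BJ)/def2-SVP in the gas phase. Free energy then gives a barrier that comes to 20.0 kcal/mol above the separated molecules, in free energy (harmonic, 1 atm) at ωB97M-V/def2-TZVP//B3LYP-D3(BJ)/def2-SVP in the gas phase.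

What is the treatment of low modes after Grimme? Each vibration's entropy is placed between that of a harmonic oscillator and that of a free rotor, the softer vibrations closer to the rotor, while zero-point energy and enthalpy stay harmonic. With that treatment you get a barrier that comes to 20.7 kcal/mol above the separated molecules, in free energy (low modes after Grimme, 1 atm) at ωB97M-V/def2-TZVP//B3LYP-D3(BJ)/def2-SVP in the gas phase.

The standard state is the remaining choice. Here you find a barrier that comes to 18.1 kcal/mol above the separated molecules, in free energy (harmonic, 1 M) at ωB97M-V/def2-TZVP//B3LYP-D3(BJ)/def2-SVP in the gas phase. Its partner with the low modes treated is a barrier that comes to 18.8 kcal/mol above the separated molecules, in free energy (low modes after Grimme, 1 M) at ωB97M-V/def2-TZVP//B3LYP-D3(BJ)/def2-SVP in the gas phase.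

Every number so far counts from the separated molecules. What if you count from the complex they form? Start there and you find a barrier that comes to 15.2 kcal/mol above the complex of the two partners, in electronic energy at ωB97M-V/def2-TZVP//B3LYP-D3(BJ)/def2-SVP in the gas phase. The free-energy counterpart is a barrier that comes to 16.9 kcal/mol above the complex of the two partners, in free energy (low modes after Grimme, 1 M) at ωB97M-V/def2-TZVP//B3LYP-D3(BJ)/def2-SVP in the gas phase.

How far apart do the two starting points lie? Counted from the complex of the two partners the barrier in electronic energy at B3LYP-D3(BJ)/def2-SVP in the gas phase is 13.1 kcal/mol higher than counted from the separated molecules. One caution: in a basis of this size each partner borrows the other's basis functions once the two are close, which lowers the complex and the transition state by a few kcal/mol against the separated molecules (basis-set superposition).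

Where does the step lead? The path ends with a -27.3 kcal/mol reaction energy between the minima at the two ends of the path, in electronic energy at ωB97M-V/def2-TZVP//B3LYP-D3(BJ)/def2-SVP in the gas phase. The same path shows a -21.7 kcal/mol reaction energy between the minima at the two ends of the path, in electronic energy at B3LYP-D3(BJ)/def2-SVP in the gas phase. The separated molecules show a -37.7 kcal/mol reaction energy between the separate, relaxed molecules of the two sides, in electronic energy at ωB97M-V/def2-TZVP//B3LYP-D3(BJ)/def2-SVP in the gas phase. The blind forecast of -36.0 kcal/mol for the reaction energy in electronic energy between the separate, relaxed molecules of the two sides at ωB97M-V/def2-TZVP//B3LYP-D3(BJ)/def2-SVP in the gas phase turned out 1.7 kcal/mol too high, which counts as a hit.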